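`C/[N:1]=[N+:8](\C)[N-:5]C(=O)CC#N.[CH:4]#[CH:3]`

How high is the barrier when this chain of three nitrogens closes onto ethyne, and how far does the figure shift from one set of surroundings to another?

Start with the ring of reacting atoms: N1, N8, N5, C3 and C4 are the five atoms that stand in a ring at the saddle point of `C/[N:1]=[N+:8](\C)[N-:5]C(=O)CC#N.[CH:4]#[CH:3]>>C[N:1]1[N:8](C)[N:5](C(=O)CC#N)[CH:3]=[CH:4]1`. Read the partners one at a time. In `C/[N:1]=[N+:8](\C)[N-:5]C(=O)CC#N` the three nitrogens form an open chain. N1 carries a methyl group and a double bond to N8. N8 carries the second methyl group and a formal positive charge. N5 carries a formal negative charge and an acyl group, whose carbonyl carbon is joined to a methylene carbon bearing the cyano group. The other partner, `[CH:4]#[CH:3]`, is two carbons, C3 and C4, joined by a triple bond, with one hydrogen on each. Neither partner holds a ring.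

Now read the other side. In `C[N:1]1[CH:4]=[CH:3][N:5](C(=O)CC#N)[N:8]1C` N1 is joined to C4 and N5 to C3, so a ring of five atoms is drawn: three nitrogens in a row, then two carbons. That makes two new bonds, N1-C4 and N5-C3, and both form in the same step. N1-N8 drops to a single bond, and C4-C3 is a double bond in the product where it was triple in the alkyne. All three nitrogens carry three single bonds as drawn, and the formal charges of the chain are gone.

So much for the bonds; the height of the saddle point comes next. Each number in a solvent rests on single points at the gas-phase geometries, in electronic energy at B3LYP-D3(BJ)/def2-SVP, and is set against the gas phase; the barrier is counted from the complex of the two partners; up to 0.5 kcal/mol counts as about the same. For this step the calculation arrives at a barrier of 12.7 kcal/mol in the gas phase. The acyl group stays on N5 through the step, and its cyano group takes no part in the bonds that change. With the conductor-like model, acetonitrile raises the barrier by 1.5 kcal/mol; toluene raises it by 0.8 kcal/mol. The two methyl groups likewise keep their places on N1 and N8. With SMD, acetonitrile raises the barrier by 0.8 kcal/mol; toluene lowers it by 0.3 kcal/mol: the second counts as about the same as in the gas phase. The two continuum models part most for toluene: SMD gives a barrier 1.1 kcal/mol lower than the conductor-like model. By charge is meant the IAO charge. The labelled atoms are N1, N8 and N5 of the chain with C3 and C4 of the alkyne: N1-C4 and N5-C3 form there, N1-N8 drops to a single bond and C4-C3 drops to a double bond. At the transition state the labelled atoms bear 0.28 e less charge, signs aside, than at the reactant end of the path. In every 100 steps computed alike whose labelled atoms bear over 0.10 e less charge, signs aside, at the transition state, acetonitrile in the conductor-like model lowers the barrier in 30, raises it in 35 and leaves it about the same in 35: this step belongs to the 35 with the higher barrier; in SMD acetonitrile raises this step's barrier.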